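`CC(C)(C)[C:6]#[N+:7][CH-:2]/[CH:3]=[CH:9]/C`

The tert-butyl group sits on C6, and C6 is triply bonded to N7. N7 carries the positive charge and is joined to C2, which carries the negative charge. C2 is bonded to C3, C3 is double-bonded to C9, and C9 bears a methyl group. I write the whole step out: `CC(C)(C)[C:6]#[N+:7][CH-:2]/[CH:3]=[CH:9]/C>>CC(C)(C)[C:6]1=[N:7][CH:2]=[CH:3][C@@H:9]1C`.

As drawn, from left to right, this step is a 1,5-electrocyclisation of a C-vinyl nitrile ylide.

C6 and C9 are the two ends of the chain. C6-C9 forms, so a five-membered ring closes. C3-C9 drops to a single bond, C6-N7 drops from a triple to a double bond, and C2-C3 rises to a double bond. That settles the bonds as drawn.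

Now I fix the geometries. The saddle point and the minima on both sides were optimised at B3LYP-D3(BJ)/def2-SVP. Every other level is a single point on those structures. Two questions stand open. How high is the barrier to this ring closure? How far does that number differ from level to level?

I begin with the convention. Unless something else is named, an energy here is an electronic energy at B3LYP-D3(BJ)/def2-SVP in the gas phase and a barrier is counted from the reactant at its lowest located minimum. The calculation gives a barrier of 12.8 kcal/mol at B3LYP-D3(BJ)/def2-SVP in the gas phase, in electronic energy, above the reactant at its lowest located minimum. The ring closure comes with a -36.5 kcal/mol reaction energy at B3LYP-D3(BJ)/def2-SVP in the gas phase, in electronic energy, between the reactant and the product, each at its lowest located minimum.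

I take the other levels one after another, and I start with B3LYP/6-31G(d). Its single point yields a barrier of 14.7 kcal/mol at B3LYP/6-31G(d)//B3LYP-D3(BJ)/def2-SVP in the gas phase, in electronic energy, above the reactant at its lowest located minimum. For the whole step it yields a -34.4 kcal/mol reaction energy at B3LYP/6-31G(d)//B3LYP-D3(BJ)/def2-SVP in the gas phase, in electronic energy, between the reactant and the product, each at its lowest located minimum. From B3LYP-D3(BJ)/def2-SVP to B3LYP/6-31G(d)//B3LYP-D3(BJ)/def2-SVP the barrier, counted from the reactant at its lowest located minimum, rises by 1.9 kcal/mol; both barriers are in electronic energy in the gas phase.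

Next comes PBE0-D3(BJ)/def2-SVP. Here I find a barrier of 12.1 kcal/mol at PBE0-D3(BJ)/def2-SVP//B3LYP-D3(BJ)/def2-SVP in the gas phase, in electronic energy, above the reactant at its lowest located minimum. The step carries a -42.7 kcal/mol reaction energy at PBE0-D3(BJ)/def2-SVP//B3LYP-D3(BJ)/def2-SVP in the gas phase, in electronic energy, between the reactant and the product, each at its lowest located minimum. From B3LYP-D3(BJ)/def2-SVP to PBE0-D3(BJ)/def2-SVP//B3LYP-D3(BJ)/def2-SVP the barrier, counted from the reactant at its lowest located minimum, moves by 0.7 kcal/mol: the two values count as about the same; both barriers are in electronic energy in the gas phase.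

On to M06-2X/6-311+G(d,p). The same structures give a barrier of 11.9 kcal/mol at M06-2X/6-311+G(d,p)//B3LYP-D3(BJ)/def2-SVP in the gas phase, in electronic energy, above the reactant at its lowest located minimum. With it goes a -44.2 kcal/mol reaction energy at M06-2X/6-311+G(d,p)//B3LYP-D3(BJ)/def2-SVP in the gas phase, in electronic energy, between the reactant and the product, each at its lowest located minimum. From B3LYP-D3(BJ)/def2-SVP to M06-2X/6-311+G(d,p)//B3LYP-D3(BJ)/def2-SVP the barrier, counted from the reactant at its lowest located minimum, moves by 0.9 kcal/mol: the two values count as about the same; both barriers are in electronic energy in the gas phase.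

Now ωB97X-D/def2-SVP. This single point comes to a barrier of 11.8 kcal/mol at ωB97X-D/def2-SVP//B3LYP-D3(BJ)/def2-SVP in the gas phase, in electronic energy, above the reactant at its lowest located minimum. Beside it stands a -45.6 kcal/mol reaction energy at ωB97X-D/def2-SVP//B3LYP-D3(BJ)/def2-SVP in the gas phase, in electronic energy, between the reactant and the product, each at its lowest located minimum.

Then I change one thing in the name, the basis set, and reach ωB97X-D/def2-TZVP. The computed result is a barrier of 11.5 kcal/mol at ωB97X-D/def2-TZVP//B3LYP-D3(BJ)/def2-SVP in the gas phase, in electronic energy, above the reactant at its lowest located minimum. The ring closure here has a -44.3 kcal/mol reaction energy at ωB97X-D/def2-TZVP//B3LYP-D3(BJ)/def2-SVP in the gas phase, in electronic energy, between the reactant and the product, each at its lowest located minimum. From B3LYP-D3(BJ)/def2-SVP to ωB97X-D/def2-TZVP//B3LYP-D3(BJ)/def2-SVP the barrier, counted from the reactant at its lowest located minimum, falls by 1.3 kcal/mol; both barriers are in electronic energy in the gas phase.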